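`O=[S:5]1(=O)[CH2:6][CH:4]=[CH:7][CH:10]=[C:9](c2cccnc2)[CH2:8]1`

The question is how far apart the barriers of one step lie in two kinds of calculation on one set of geometries, whether the step stands with its class, and what allowance that gives for a next step of the class. Two methylene carbons, C6 and C8, flank the sulfur S5, which carries two oxygens, in the reaction as drawn: `O=[S:5]1(=O)[CH2:6][CH:4]=[CH:7][CH:10]=[C:9](c2cccnc2)[CH2:8]1>>O=[S:5]=O.c1cncc([C:9](/[CH:10]=[CH:7]\[CH:4]=[CH2:6])=[CH2:8])c1`. As drawn, from left to right, this step is a cheletropic loss of sulfur dioxide from a 2,7-dihydrothiepine 1,1-dioxide to a hexa-1,3,5-triene whose middle double bond is cis along the chain. The reactant `O=[S:5]1(=O)[CH2:6][CH:4]=[CH:7][CH:10]=[C:9](c2cccnc2)[CH2:8]1` is a seven-membered ring of S5 and six carbons, read round from S5 as C6, C4, C7, C10, C9 and C8. Next to C6 lies C4, which shares one ring double bond with C7. Next to C8 lies C9, which shares the other ring double bond with C10. C9 bears a pyridine ring, joined through a ring carbon that has one carbon between it and the nitrogen. C4, C7 and C10 each bear one hydrogen. Two bonds break, C6-S5 and C8-S5, and S5 departs with its two oxygens as sulfur dioxide, `O=S=O`. C6-C4 rises to a double bond, C7-C10 rises to a double bond and C9-C8 rises to a double bond. C4-C7 drops to a single bond, and C10-C9 drops to a single bond. What is new in the open chain `[CH2:6]=[CH:4]/[CH:7]=[CH:10]\[C:9](=[CH2:8])c1cccnc1` is a methylene end on each side: C6 now bears two hydrogens and a double bond to C4, and C8 bears two hydrogens and a double bond to C9. Both barriers are electronic energies in the gas phase, counted from the reactant at its lowest located minimum, on geometries from B3LYP-D3(BJ)/def2-SVP. From B3LYP/def2-SVP to B3LYP-D3(BJ)/def2-SVP this step's barrier goes from 19.8 kcal/mol to 21.2 kcal/mol: by +1.4 kcal/mol. Of its class 109 steps are computed alike: for them that move has a median of +1.6 kcal/mol, and eight of ten lie between +0.8 kcal/mol and +1.8 kcal/mol: this step lies inside that span. In eight of ten or more of these steps the class's median, added to the barrier at B3LYP/def2-SVP, gave the barrier at B3LYP-D3(BJ)/def2-SVP to within 0.8 kcal/mol: on a next step of the class computed alike allow for that much. With nothing added this step's barriers at B3LYP/def2-SVP and at B3LYP-D3(BJ)/def2-SVP lie 1.4 kcal/mol apart; with the median added the sum reads 21.4 kcal/mol and misses by 0.2 kcal/mol: within the allowance. This step belongs to the 109 steps counted. This step's barrier is better taken from ωB97M-V/def2-TZVP, which on the same geometries gives 38.2 kcal/mol.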